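Bonds to make and break in `C[C:9](=[O:3])[N-:4][N+:2]#[C:1]c1cccc(C(F)(F)F)c1>>C[c:9]1[o:3][c:1](-c2cccc(C(F)(F)F)c2)[n:2][n:4]1`: C1-O3 forms, and it is the one new bond, with no bond breaking outright. The other changes are changes of order. C9-O3 starts as the double bond of the acetyl group and drops to a single bond in the ring. N4-C9 starts as a single bond and rises to a double bond. C1-N2 is a triple bond on the left and a ring bond on the right, written as a double bond once the ring is drawn with localised bonds.

The step drawn here, read from left to right, is a ring closure of an N-acyl nitrile imine to a 1,3,4-oxadiazole.

Walk the reactant from one end. A methyl group sits on C9, and C9 also carries O3 as the carbonyl oxygen and N4 as its nitrogen neighbour. N4 bears the formal negative charge and has no hydrogen. N4 is bonded on to N2, which bears the formal positive charge. N2 is triply bonded to C1, and C1 carries the aryl group, a phenyl ring with a trifluoromethyl group in the meta position relative to C1. So the reacting atoms run as one open chain, O3, C9, N4, N2, C1, with O3 and C1 at its two ends. Joining those two ends closes the ring.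

The product is a neutral five-membered ring with one oxygen, two nitrogens and two carbons. In it O3 sits between C9 and C1, and the two nitrogens lie next to each other, N2 on C1 and N4 on C9. The formal charges of the reactant are gone. The methyl group stays on C9 and the aryl group stays on C1, so the ring carries these two substituents on its two carbons, one on either side of O3. No hydrogen moves in this step, and the nitrogen-nitrogen bond joins the same two atoms on both sides. The trifluoromethyl group and the carbons of the aryl ring appear unchanged from left to right. C1-O3 is the bond to track along the path.

A bond's progress is the share made of its change in Wiberg bond order from end to end of the path; the energies, electronic, in the gas phase, at B3LYP-D3(BJ)/def2-SVP, count from the minimum at the reactant end of the path. This step's barrier is 6.0 kcal/mol and its reaction energy -33.7 kcal/mol. At the saddle point C1-O3 measures 2.32 Å (bond order 0.21). There the forming bond has come 16% of its way; in its class, 97 steps computed alike, the median is 16% and eight of ten lie between 15% and 17%: this step lies at that median. Up to a reaction energy of -31.8 kcal/mol, their median, these steps make up the more downhill half, with saddle points at a median of 16%; the other half at 16%: within a point of each other: in this class the two halves do not part; this step is of the more downhill half. Its class beside two others computed alike, in the order of their median reaction energies; each gives that median and the median of how far the bonds have come at the saddle points: a transfer of two hydrogens from a dihydroarene to an alkene, drawn as one step, 33 steps: -39.0 kcal/mol, 40%; this step's class, 97 steps: -31.8 kcal/mol, 16%; an electrocyclic ring opening of a cyclobutenone to a vinylketene, 701 steps: -1.1 kcal/mol, 59%. On a next step of this step's class allow for one point to either side of the class's median: eight of ten or more of its steps lie within that. This step's reaction energy is better taken from ωB97M-V/def2-TZVP, which on the same geometries gives -42.8 kcal/mol. At ωB97M-V/def2-TZVP the median reaction energy for this step's class would be about -41 kcal/mol in place of -31.8 kcal/mol.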